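`C[C:9]([O:8][CH2:5][C:6](Cl)=[CH2:7])=[S:2]`

Six atoms form the ring in which the bonds change: S2, C9, O8, C5, C6 and C7. As drawn, the reaction is `C[C:9]([O:8][CH2:5][C:6](Cl)=[CH2:7])=[S:2]>>C[C:9](=[O:8])[S:2][CH2:7][C:6](Cl)=[CH2:5]`. As drawn, from left to right, this step is a concerted [3,3] rearrangement of an O-allylic thiono compound to the S-allylic thiolo compound.

In the reactant these six atoms make an open chain with S2 and C7 at its ends. S2 is doubly bonded to C9, C9 carries a methyl group and is singly bonded to O8, O8 is bound to the methylene carbon C5, and C5 is bound to C6. C6 bears the chlorine and is doubly bonded to the terminal methylene carbon C7. The bond between O8 and C5 is the middle bond of that chain.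

In the product the same six atoms make a chain with O8 and C5 at its ends, and the middle bond is now the one between S2 and C7. C5 has become the terminal methylene carbon, doubly bonded to C6, and C7 is bound to S2. O8 is doubly bonded to C9.

Reading the two sides against each other gives the list of changes. S2-C7 forms and O8-C5 breaks. C9-O8 rises to a double bond and S2-C9 drops to a single bond. C5-C6 rises to a double bond and C6-C7 drops to a single bond. At the transition state the ring of six atoms is a chair.

With the bonds named, the path comes next. The level is B3LYP-D3(BJ)/def2-SVP in the gas phase and the energies are given in electronic energy, unless something else is named; a barrier is counted from the minimum at the reactant end of the path. Bond orders are Wiberg bond orders in the IAO basis. Along the path the bonds change in one stage.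

How long are S2-C7 and O8-C5 at a point near the start, and how high is the energy there? 2% into the stretch of the path in which the bonds change, the electronic energy at B3LYP-D3(BJ)/def2-SVP in the gas phase stands at 21.2 kcal/mol above the minimum at the reactant end of the path; S2-C7 is 2.74 Å long (bond order 0.06), O8-C5 is 1.48 Å long (0.87).

Where does the transition state lie? The transition state is reached at 36% of the stretch of the path in which the bonds change.

How far have the bond changes come there? Judged by how far the bond changes have come at the transition state, 42% on average (under 40% early, over 60% late), the transition state is central; the per cent of the stretch says where it lies on the way, which is another measure.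

How high does the path climb to reach that point? The calculation gives a 31.8 kcal/mol barrier at B3LYP-D3(BJ)/def2-SVP in the gas phase, in electronic energy, above the minimum at the reactant end of the path; beside it stands a 36.0 kcal/mol barrier at ωB97M-V/def2-TZVP//B3LYP-D3(BJ)/def2-SVP in the gas phase, in electronic energy, above the minimum at the reactant end of the path.

What do S2-C7 and O8-C5 look like on the product side of the transition state? 74% into the stretch of the path in which the bonds change, the electronic energy at B3LYP-D3(BJ)/def2-SVP in the gas phase stands at 18.2 kcal/mol above the minimum at the reactant end of the path; S2-C7 is 2.20 Å long (bond order 0.77), O8-C5 is 2.25 Å long (0.09). At 74% of that stretch the path is not yet at its end: the energy there lies 31.1 kcal/mol above the minimum at the product end of the path. The step has a -12.9 kcal/mol reaction energy at B3LYP-D3(BJ)/def2-SVP in the gas phase, in electronic energy, between the minima at the two ends of the path.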